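Which bonds have to be made and which broken in `O1[C@H](c2ccc(c(c2)OC)OC)CC(=O)c2c1cc(OC)c([c:6]2[O-:5])OC.[CH3:7][Cl:1]>>COc1[c:6]([O:5][CH3:7])c2c(O[C@@H](CC2=O)c2cc(c(cc2)OC)OC)cc1OC.[Cl-:1]`? O5-C7 forms and C7-Cl1 breaks. In kind, the step is an SN2 attack on an alkyl halide by an aryloxide. In the substrate, O5 is bonded to the ring carbon C6 and bears the formal negative charge. In the chloromethane, C7 is the methyl carbon, bonded to Cl1. On the right of the arrow, C7 is bonded to O5 and the negative charge stands on Cl1.

A careful reader asks next how high the saddle point between these two sides stands, and then what that height is a height of. Which kind of energy is meant? From which zero is it counted? Both have to be named along with the number. To fix them, the measure is gas-phase electronic energy, from the separated molecules, if nothing else is said. A neural network potential named OrbMol v2 supplied the energies and structures.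

How high, then, on that footing? This step has a barrier of 4.1 kcal/mol, in electronic energy, above the isolated molecules. The path was traced from one starting conformer.

Is bare electronic energy the number to keep? The next thing to know is what the free energy says, and for that the handling of the low modes has to be stated. In the treatment after Grimme, the entropy of each vibration lies between that of a harmonic oscillator and that of a free rotor, the softer the vibration the closer to the rotor, while zero-point energy and enthalpy stay harmonic. In free energy (Grimme's treatment of low modes, at 298 K and 1 atm), the barrier from the separated molecules is 12.6 kcal/mol above its value in electronic energy. The step now has a barrier of 16.7 kcal/mol, in free energy, above the separate molecules.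

One question remains open. Are the separated molecules the right zero, or the pair that the two partners form? Counting from the two partners' complex instead of the separate molecules puts 13.0 kcal/mol on the electronic barrier. The same saddle point then has a barrier of 17.1 kcal/mol, in electronic energy, above the complex of the two partners. Beside it stands a barrier of 18.1 kcal/mol, in free energy, above the two partners' complex. The potential stands in for ωB97M-V with def2-TZVPD.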